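In `CC[C:2](/[CH:1]=[N:4]/c1ccc(Br)cc1)=[N+:7]=[N-:5]`, C2 carries an ethyl group and a diazo unit, with N7 bound to C2 and N5 at the open end; the drawing puts a formal plus charge on N7 and a formal minus charge on N5. Next to C2 stands C1, which carries one hydrogen and a double bond to N4, and N4 carries a para-bromophenyl group.

What does this open chain become? The product is `CC[c:2]1[cH:1][n:4](-c2ccc(Br)cc2)[n:5][n:7]1`. The step drawn here, read from left to right, is a ring closure of an alpha-diazoimine to a 1,2,3-triazole.

Which bonds change? N5, the open end of the diazo unit, meets the imine nitrogen N4, and the new bond N4-N5 forms. N4-C1 drops to a single bond, and so does C2-N7. C1-C2 gains double-bond character.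

What is new in the product? It has a five-membered ring of C2, C1, N4, N5 and N7, and the drawing shows no formal charge on any of these atoms. N4 now bears C1, N5 and the para-bromophenyl group, C1 bears its hydrogen, and C2 bears the ethyl group.

Electronic energies in the gas phase, barriers from the minimum at the reactant end of the path; both levels on geometries from B3LYP-D3(BJ)/def2-SVP. This step's barrier is 7.0 kcal/mol at B3LYP-D3(BJ)/def2-SVP and 9.2 kcal/mol at ωB97M-V/def2-TZVP: it moves by +2.2 kcal/mol. The median move among 39 steps of its class computed alike is +2.3 kcal/mol; eight of ten of those steps lie between +2.0 kcal/mol and +2.3 kcal/mol: this step lies inside that span. In eight of ten or more of these steps the class's median, added to the barrier at B3LYP-D3(BJ)/def2-SVP, gave the barrier at ωB97M-V/def2-TZVP to within 0.3 kcal/mol: on a next step of the class computed alike allow for that much. This step's own two misses: 2.2 kcal/mol with nothing added, 0.1 kcal/mol with the median added (9.3 kcal/mol against 9.2 kcal/mol); the second is within the allowance. The 39 steps counted do not include this step.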